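A forecaster who sees only the structures would look first at the trifluoromethyl ketone group. The reaction as drawn is `C[C:2]([CH:5]=[CH2:9])=[CH2:4].C[C:1](C(=O)C(F)(F)F)=[CH2:8]>>C[C:2]1=[CH:5][CH2:9][CH2:8][C@:1](C)(C(=O)C(F)(F)F)[CH2:4]1`. The step drawn here, read from left to right, is a Diels-Alder reaction. Partner A is `[CH2:9]=[CH:5][C:2](=[CH2:4])C`, which bears C2, C4, C5 and C9, and partner B is `[CH2:8]=[C:1](C)C(=O)C(F)(F)F`, which bears C1 and C8.

In partner A, C2 carries a methyl group, and C4 and C9 are the methylene ends. In partner B, C1 carries a methyl group beside the ketone group, and C8 is a bare methylene end. The drawing has two bonds to form, C9-C8 and C4-C1, and a six-membered ring closes. C5-C2 rises to a double bond, while C9-C5, C2-C4 and C8-C1 each drop to a single bond.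

The forecaster reasoned that the ketone group would act as a strong electron acceptor on the C8-C1 double bond. It reasoned that the group would pull electron density out of C1 and C8. That pull should bring the barrier below that of an unactivated alkene. The pull should be felt mainly at C8, and that end should also be the more open one. The forecaster expected C9-C8 to be much further advanced than C4-C1 at the transition state. C1 should become a quaternary carbon, so the C4-C1 distance should stay long. The forecaster concluded that the transition state would be early, with the reacting bonds still long and C9-C8 shorter than C4-C1.

Now the calculation. The transition state in question is the exo one, and its reacting atoms form a ring of six. The optimised structure carries a single imaginary frequency of 453i cm-1, and the path runs in one stage. How long are the two forming bonds at this point? The structure has a C9-C8 distance of 2.03 Å at the transition state. The forecast of 2.15 Å for C9-C8 was 0.12 Å too long, which counts as a hit. For the other forming bond it has a C4-C1 distance of 2.64 Å. The forecast of 2.50 Å for C4-C1 was 0.14 Å too short, which counts as a hit. The path ends with a C9-C8 distance of 1.54 Å at the product end of the path and a C4-C1 distance of 1.57 Å.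

Distances give one view of the saddle point, and bond orders give another. The charges are IAO charges and the bond orders are of Wiberg's kind, in the IAO basis, at B3LYP-D3(BJ)/def2-SVP. In those terms the structure has C9-C8 with a bond order of 0.48 at the transition state and C4-C1 with a bond order of 0.19. In partner A it has C5-C2 with a bond order of 1.31, C9-C5 with a bond order of 1.45 and C2-C4 with a bond order of 1.58. In partner B it has C8-C1 with a bond order of 1.40.

How far have the forming bonds come on their way to the product? C9-C8 has covered 48% of the way to its product bond order, and C4-C1 has covered 20% of the way to its product bond order. The two forming bonds have made 34% of their change in bond order on average. The blind forecast that the transition state would be early holds: the saddle point is early. Along the path C4-C1 lags behind C9-C8. The imaginary mode carries the same two bonds: C9-C8 makes up 83% of the stretching of the two forming bonds in the imaginary mode, and C4-C1 makes up 17% of the stretching of the two forming bonds in the imaginary mode.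

The energies and orbitals remain. The setting, unless another is named: electronic energy, B3LYP-D3(BJ)/def2-TZVP//B3LYP-D3(BJ)/def2-SVP, the gas phase, with a barrier measured from the separated molecules. Between the frontier orbitals of the two partners, the gap from the HOMO of partner B to the LUMO of partner A at B3LYP-D3(BJ)/def2-SVP, 7.1 eV, is larger than the gap from the HOMO of partner A to the LUMO of partner B at B3LYP-D3(BJ)/def2-SVP, 3.9 eV. As for the flow of charge, partner A has given up 0.15 e of charge at the transition state, and partner B has taken up 0.15 e of charge at the transition state.

Over the whole step the calculation gives a -35.3 kcal/mol reaction energy in electronic energy between the separate, relaxed molecules of the two sides at B3LYP-D3(BJ)/def2-TZVP//B3LYP-D3(BJ)/def2-SVP in the gas phase. The climb to the saddle point has three parts: the distortion of each partner and the interaction between them. The 17.2 kcal/mol of electronic energy to distort partner A, the 12.4 kcal/mol of electronic energy to distort partner B and the electronic interaction energy of -20.2 kcal/mol between them add up to the barrier of 9.4 kcal/mol in electronic energy above the separated molecules at B3LYP-D3(BJ)/def2-SVP in the gas phase. The climb that carries the comparison comes out as a 14.0 kcal/mol barrier in electronic energy above the separated molecules at B3LYP-D3(BJ)/def2-TZVP//B3LYP-D3(BJ)/def2-SVP in the gas phase. The blind forecast of 14.0 kcal/mol for the barrier in electronic energy above the separated molecules at B3LYP-D3(BJ)/def2-TZVP//B3LYP-D3(BJ)/def2-SVP in the gas phase was exactly right, which counts as a hit. On the same geometries the more reliable ωB97M-V/def2-TZVP gives this step a barrier of 17.6 kcal/mol and a reaction energy of -45.2 kcal/mol.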